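The bonds that have to be made and broken are named by the atom labels of the reaction as drawn: `C[C:7]1=[C:11](C=O)[C@@:8]2(C(F)(F)F)[C:1](=O)[O:4][C@@H:2]1[CH:5]=[CH:10]2>>O=[C:1]=[O:4].C[c:7]1[cH:2][cH:5][cH:10][c:8](C(F)(F)F)[c:11]1C=O`. The step drawn here, read from left to right, is a retro-Diels-Alder loss of carbon dioxide from the bicyclic adduct of a 2-pyrone and an alkyne. C8-C1 and C2-O4 break. Neither product holds a link between two atoms that are unlinked in the reactant, and every other change on the drawing is a change of bond order. The reactant is a bicycle with the bridgeheads C8 and C2, joined by three bridges of two atoms each: C11 and C7 with a double bond between them, C10 and C5 with a double bond between them, and C1 and O4, which belong to a lactone. C8 carries a trifluoromethyl group and C2 a hydrogen. C11 carries a formyl group and C7 a methyl group, while C5 and C10 carry one hydrogen each. C1 is a carbonyl carbon, with O4 as its second oxygen. One product is carbon dioxide, in which C1 is the central carbon between O4 and the carbonyl oxygen, and C1-O4 rises to a double bond. The other product is a benzaldehyde whose ring runs C7, C2, C5, C10, C8, C11, with the formyl group on C11 and the methyl and trifluoromethyl groups on its two ortho carbons, C7 and C8. C8-C10, C8-C11, C5-C2 and C2-C7, all single in the reactant, gain double-bond character in this benzene ring. C10-C5 and C11-C7, drawn double in the reactant, are ring bonds of the same benzene. Each of C8 and C2 has four bonded neighbours in the reactant and three in the benzaldehyde. The comparison is of electronic energies in the gas phase; both levels are run on one set of geometries, from B3LYP-D3(BJ)/def2-SVP; each reaction energy is taken between the separate, relaxed molecules of the two sides. This step's reaction energy is -52.7 kcal/mol at B3LYP/def2-SVP and -46.3 kcal/mol at B3LYP-D3(BJ)/def2-SVP: the reaction energy shifts by +6.4 kcal/mol. Over 367 counted steps of this class, the shift has a median of +5.7 kcal/mol, eight of ten from +5.4 kcal/mol to +6.4 kcal/mol; this step, one of those counted, lies at the upper end of that span. For a further step of this class, add 5.7 kcal/mol to its reaction energy at B3LYP/def2-SVP to estimate the one at B3LYP-D3(BJ)/def2-SVP, usually to within 0.7 kcal/mol (how far the span above reaches from its median); it is the shift's spread that the margin measures: how near either level comes to the true value is another matter. This step by the rule: -52.7 kcal/mol plus 5.7 kcal/mol comes to -47.0 kcal/mol, where B3LYP-D3(BJ)/def2-SVP gives -46.3 kcal/mol, 0.7 kcal/mol away, inside the margin.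

How often such an estimate holds was counted on some computed cases of the class; for further cases it may hold less often.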